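In `COC(=O)Cc1cc[c:3](-[c:9]2[n:6][o:7][c:5](=O)[o:4]2)cn1>>COC(=O)Cc1cc[c:3]([N:6]=[C:9]=[O:4])cn1.O=[C:5]=[O:7]`, C3-N6 has to form, and C3-C9, N6-O7 and C5-O4 have to break: one bond made, three broken. The reactant `COC(=O)Cc1cc[c:3](-[c:9]2[n:6][o:7][c:5](=O)[o:4]2)cn1` carries a five-membered dioxazolone ring on a pyridine ring, and the products are the isocyanate `COC(=O)Cc1cc[c:3]([N:6]=[C:9]=[O:4])cn1` and carbon dioxide `O=[C:5]=[O:7]`. As drawn, from left to right, this step is a loss of carbon dioxide from a dioxazolone to an isocyanate (the Lossen type). The dioxazolone ring runs from C9 through N6, O7, C5 and O4 back to C9. C9 carries the pyridine ring through C3 and is bonded to N6 and O4 within the dioxazolone; it bears no hydrogen. N6 has two neighbours in the reactant, C9 and O7, and no substituent of its own. C5 stands between O7 and O4 and carries the exocyclic carbonyl oxygen, which has no label and stays on C5. C3 is a ring carbon of the pyridine and bears no hydrogen either. Of the two hydrogen-bearing ring carbons beside C3, one stands next to the pyridine nitrogen. Across the ring from C3 sits the ring carbon that bears the side chain, a methylene group joined to a methyl ester; that carbon is also bonded to the pyridine nitrogen. None of the side chain's atoms is labelled, and the side chain and the pyridine ring are drawn alike on both sides of the arrow. The step takes the pyridine carbon C3 from C9 to N6: C3-C9 breaks and C3-N6 forms, so the ring carbon ends up bonded to nitrogen where it was bonded to carbon. N6-O7 breaks, which leaves N6 bonded to C3 and C9. C5-O4 breaks, which leaves O4 on C9 alone, and C9-O4 rises to a double bond. C9 then stands between N6 and O4 in the isocyanate group. O7 stays on C5, and O7-C5 rises to a double bond. The five atoms of the dioxazolone ring are thus parted: N6, C9 and O4 stay with the pyridine, while C5 and O7 leave with the unlabelled oxygen as carbon dioxide. The dioxazolone ring is absent from both products. A bond's progress is the share made of its change in Wiberg bond order from end to end of the path; the energies, electronic, in the gas phase, at B3LYP-D3(BJ)/def2-SVP, count from the minimum at the reactant end of the path. 41.6 kcal/mol is the barrier, -46.5 kcal/mol the reaction energy. The saddle point has C3-N6 at 2.15 Å (bond order 0.16), C3-C9 at 1.52 Å (bond order 0.85), N6-O7 at 1.93 Å (bond order 0.35) and C5-O4 at 2.15 Å (bond order 0.19). On the mean the four forming and breaking bonds have come 45% of their way at the saddle point; the 206 steps of its class computed alike show a median of 45%, eight of ten between 44% and 46%: this step lies at that median. Of these steps the half with a reaction energy of -46.1 kcal/mol or under has its saddle points at a median of 45%, the other half at 45%: within a point of each other: in this class the two halves do not part; this step is of the more downhill half. Its class beside two others computed alike, in the order of their median reaction energies; each gives that median and the median of how far the bonds have come at the saddle points: this step's own class, 206 steps: -46.1 kcal/mol, 45%; 32 steps of the kind a cycloreversion of a primary ozonide to a carbonyl oxide and a carbonyl compound: -10.1 kcal/mol, 54%; 52 steps of the kind a 1,3-borotropic shift of an allylboron compound: +5.4 kcal/mol, 54%. On a next step of this step's class allow for one point to either side of the class's median: eight of ten or more of its steps lie within that.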